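Let us put the step on the board and take our time reading it: `C[CH3:9].N#C[C:3](O)=[O:4]>>C[CH2:9][C:3](O)(C#N)[OH:4]`.

The forecaster thought that nothing at C9 was activated. It reasoned that the bond from C9 to H9 was strong and nonpolar, on a saturated carbon with no neighbour to stabilize a developing charge or radical.

Before we go on with that line of thought, let us name the two molecules. Partner A is `C[CH3:9]`, which bears H9 and C9, and partner B is `N#C[C:3](=[O:4])O`, which bears C3 and O4. On partner A, C9 carries H9 and is joined to the other carbon. On partner B, C3 carries O4 through a double bond, and it also carries a hydroxyl group and a cyano group. Now we read across the arrow. C9-C3 forms, H9-O4 forms, C9-H9 breaks, and C3-O4 drops to a single bond, all in the same step. The reacting atoms C9, H9, O4 and C3 make a ring of four atoms at the transition state.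

Back to the forecaster, who looked next at partner B. The forecaster reasoned that the cyano group would make C3 more electrophilic and that the hydroxyl group would do little to counter it. The forecaster judged that this would ease a costly process only modestly. The forecaster thought the ring of four atoms would add to the cost, since H9 would have to pass between carbon and oxygen in a compressed arrangement. C9 would have to rehybridize as well. The forecaster concluded that the whole step would be very costly.

The geometry came next. The forecaster pictured a transition state with C9-C3 still long and with C9-H9 substantially stretched. The forecaster reasoned that the product would be of comparable or slightly lower energy than the separated molecules, so the transition state should resemble neither end of the path. The forecaster inferred a central position from the stretching of C9-H9 and the partial formation of C9-C3.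

Now we turn to the calculation, and we fix our terms. Energies are given in electronic energy at B3LYP-D3(BJ)/def2-SVP in the gas phase, unless something else is named, and a barrier is counted from the separated molecules. How high is this step? The calculation gives a barrier in electronic energy above the separated molecules at B3LYP-D3(BJ)/def2-SVP in the gas phase that comes to 78.7 kcal/mol. The blind forecast of 67.0 kcal/mol for the barrier in electronic energy above the separated molecules at B3LYP-D3(BJ)/def2-SVP in the gas phase lies 11.7 kcal/mol under the calculated value.

Let us pull the transition state apart into its two partners. The electronic distortion energy of partner A at B3LYP-D3(BJ)/def2-SVP in the gas phase, 34.7 kcal/mol, is larger than that of partner B, 23.0 kcal/mol. Beside these two stands an electronic interaction energy of 21.1 kcal/mol between the two distorted partners at the transition state at B3LYP-D3(BJ)/def2-SVP in the gas phase.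

On to the distances, beginning with the bond that breaks. Partner A starts with a C9-H9 distance of 1.10 Å at the reactant end of the path, and the optimised structure has a C9-H9 distance of 1.39 Å at the transition state. The forecast of 1.40 Å for C9-H9 is 0.01 Å longer than the calculated value and counts as a hit.

The new carbon-carbon bond comes next, and we take it from the far end. The product carries a C9-C3 distance of 1.54 Å at the product end of the path. The optimised structure has a C9-C3 distance of 2.03 Å at the transition state. The forecast of 2.15 Å for C9-C3 is 0.12 Å longer than the calculated value and counts as a hit.

That leaves the hydrogen on its way to oxygen, where we write down an H9-O4 distance of 1.29 Å and an H9-O4 distance of 0.97 Å at the product end of the path.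

We want the electrons on the board too. The charges are IAO charges and the bond orders are of Wiberg's kind, in the IAO basis. For the migrating hydrogen we read H9 with a charge of 0.12 e at the reactant end of the path and then H9 with a charge of 0.36 e at the transition state. For the carbonyl oxygen we read O4 with a charge of -0.39 e at the reactant end of the path and then O4 with a charge of -0.61 e at the transition state. Between the molecules, partner A has given up 0.28 e of charge at the transition state, and partner B has taken up 0.28 e of charge at the transition state.

Now the bond orders, which the calculation puts at C9-C3 with a bond order of 0.42 at the transition state, H9-O4 with a bond order of 0.29 and C9-H9 with a bond order of 0.29. The carbonyl bond appears as C3-O4 with a bond order of 1.16.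

How far has each bond come? C9-C3 stands at 43% of its change in bond order, and H9-O4 stands at 34% of its change in bond order. For the bond that breaks, C9-H9 stands at 70% of its change in bond order, and at the transition state, C9-H9 is further along than H9-O4. Over the whole set, the three forming and breaking bonds have made 49% of their change in bond order on average at the transition state, and the calculation adds a synchronicity of 0.79 at the transition state.

That brings us to where the transition state stands on the path. The blind forecast that the transition state would be central holds: the saddle point is central.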